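Bonds to make and break in `CCS[C@@H]1C[C@H:3]2[C:9](C(=O)OC)=[CH:4][C@@H:1]1[C:5](=O)[O:2]2>>CCS[C@@H]1C[CH:3]=[C:9](C(=O)OC)[CH:4]=[CH:1]1.O=[C:5]=[O:2]`: none to make, two to break, C1-C5 and C3-O2. Note to self on the reactant: it holds a carbon ring of six atoms. Going round it: C1, C4, C9, C3, a methylene carbon, then a carbon bearing an ethylthio group, which closes back onto C1. C4 and C9 share a carbon-carbon double bond, with a hydrogen on C4 and a methyl ester group on C9. C1 and C3 each carry a hydrogen, and a two-atom link joins them: C1 is bonded to C5, a carbonyl carbon, and C5 to O2, which is bonded to C3. With those two bonds gone, the link leaves as a molecule of its own: O2-C5 rises to a double bond, and with the carbonyl oxygen on C5 that makes carbon dioxide. In the remaining ring, C1-C4 rises to a double bond, C9-C3 rises to a double bond, and C4-C9 drops to a single bond. C1 now bears its hydrogen, C4 and the ethylthio carbon; C3 bears its hydrogen, C9 and the methylene carbon.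

For this reaction's class there is a card (a summary in numbers, counted over reactions of one class), made from 57 reactions that we computed ourselves; as drawn, each is a retro-Diels-Alder loss of carbon dioxide from the bicyclic adduct of a 2-pyrone and an alkene; these reactions all start from the adduct of 2-pyrone, methyl 2-pyrone-3-carboxylate or methyl 2-pyrone-5-carboxylate, and a monosubstituted alkene. All energies here are electronic, at ωB97M-V/def2-TZVP//B3LYP-D3(BJ)/def2-SVP in the gas phase, and a barrier is measured from the minimum at the reactant end of the path. From 35.9 kcal/mol to 39.8 kcal/mol run the middle eight tenths of the card's barriers; the median of all is 38.5 kcal/mol. Tried on its own members, each left out in turn, the median of the others misses the calculated barrier by 1.1 kcal/mol on the mean; 81% of these estimates lie within two kcal/mol. The estimate for this reaction is 38.5 kcal/mol: the median of the members beside it. For this reaction the calculation gives a barrier of 38.3 kcal/mol. Against the card's middle eight tenths this barrier lies inside the span. At 0.2 kcal/mol too high, the estimate's miss is smaller than the card's mean error of 1.1 kcal/mol. At the saddle point, for C1-C5 the card's middle eight tenths run from 1.79 Å to 1.84 Å, the card's estimate is 1.83 Å, the calculated length 1.82 Å; for C3-O2 the card's middle eight tenths run from 2.12 Å to 2.19 Å, the card's estimate is 2.14 Å, the calculated length 2.14 Å.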